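The forecaster's first thought on seeing the structures was that the substituents would set the two ends of each partner apart. The step as drawn is `CC(=O)/[CH:4]=[N+:5](/C)[CH2-:9].COC(=O)[CH:8]=[CH2:6]>>COC(=O)[C@@H:8]1[C@@H:4](C(C)=O)[N:5](C)[CH2:9][CH2:6]1`. The step drawn here, read from left to right, is a 1,3-dipolar cycloaddition of an azomethine ylide to an alkene. Partner A is `[CH2-:9]/[N+:5](C)=[CH:4]\C(C)=O`, which bears C4, N5 and C9, and partner B is `[CH2:6]=[CH:8]C(=O)OC`, which bears C6 and C8. Two bonds form, C4-C8 and C9-C6. The product holds a five-membered ring. On partner A, C4 carries the acetyl group and C9 is a bare methylene end. On partner B, C8 carries the ester group and C6 is the terminal methylene carbon.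

The forecaster reasoned that the acetyl group would withdraw charge from C4 and leave C9 the more nucleophilic end. It reasoned that the ester group would polarize the double bond and make C6 the electrophilic site. The forecaster concluded that C9 should attack C6 ahead of the meeting of C4 and C8. One would then expect a clearly shorter C9-C6 distance at the transition state, and C4-C8 would stay the longer contact. The forecaster judged that a high-lying dipole and an activated alkene should have a small orbital gap and a low barrier. The forecaster inferred that the transition state should be early because both forming bonds would remain long and the new sigma bonds should make the reaction strongly exothermic.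

The transition state in the calculation carries a single imaginary frequency of 289i cm-1. The optimised structure there has C4-C8 measuring 2.65 Å at the transition state. The forecast of 2.45 Å for C4-C8 proved 0.20 Å too short. The other new contact in that structure is C9-C6 measuring 2.22 Å. The forecast of 2.15 Å for C9-C6 proved 0.07 Å too short, which counts as a hit. The new bonds of the product come to C4-C8 measuring 1.60 Å at the product end of the path and C9-C6 measuring 1.55 Å.

The bond orders are of Wiberg's kind, in the IAO basis and the charges are IAO charges, at B3LYP-D3(BJ)/def2-SVP. How far have the two forming bonds come at the transition state? The structure has C4-C8 with a bond order of 0.14 at the transition state and C9-C6 with a bond order of 0.35. Two bonds of the old framework belong in the same account, with C8-C6 with a bond order of 1.57 and C9-N5 with a bond order of 1.35. C4-C8 has made 13% of its change in bond order, and C9-C6 has made 32% of its change in bond order. On average the two forming bonds stand at 22% of their change in bond order. As to its place on the path, the blind forecast that the transition state would be early holds: the transition state is early. At the transition state, C9-C6 is further along than C4-C8. C9-C6 makes up 85% of the stretching of the two forming bonds in the imaginary mode. The calculation assigns a synchronicity of 0.59 at the transition state. Along the path the bonds change in one stage. Between the partners, partner A has given up 0.17 e of charge at the transition state, and partner B has taken up 0.17 e of charge at the transition state.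

The energies come next. What follows is electronic energy at ωB97M-V/def2-TZVP on geometries from B3LYP-D3(BJ)/def2-SVP in the gas phase, with each barrier counted from the complex of the two partners, wherever nothing else is named. Partner A demands 8.3 kcal/mol of electronic energy to distort partner A into its transition-state shape at B3LYP-D3(BJ)/def2-SVP in the gas phase. Partner B demands 4.6 kcal/mol of electronic energy to distort partner B into its transition-state shape at B3LYP-D3(BJ)/def2-SVP in the gas phase. Against these stands an electronic interaction energy of -22.6 kcal/mol between the two distorted partners at the transition state at B3LYP-D3(BJ)/def2-SVP in the gas phase. The ring closure as a whole carries a -44.2 kcal/mol reaction energy at ωB97M-V/def2-TZVP//B3LYP-D3(BJ)/def2-SVP in the gas phase, in electronic energy, between the minima at the two ends of the path. The barrier itself is the last quantity to settle. Keeping the structures of the saddle point and of the minima on both sides as B3LYP-D3(BJ)/def2-SVP gave them, the barrier in electronic energy above the complex of the two partners in the gas phase is 2.9 kcal/mol at B3LYP-D3(BJ)/def2-SVP, 4.5 kcal/mol at M06-2X/6-311+G(d,p), 2.2 kcal/mol at PBE0-D3(BJ)/def2-TZVP, 5.8 kcal/mol at ωB97X-D/def2-TZVP and 5.1 kcal/mol at ωB97M-V/def2-TZVP. The blind forecast of 9.5 kcal/mol for the barrier in electronic energy above the complex of the two partners at ωB97M-V/def2-TZVP//B3LYP-D3(BJ)/def2-SVP in the gas phase proved 4.4 kcal/mol too high.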